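In the step `CC(=O)N(C)c1c[c:2]([O:6][CH2:9][CH:8]=[CH2:10])[cH:1][cH:11][cH:4]1>>CC(=O)N(C)C1=C[C:2](=[O:6])[C@H:1]([CH2:10][CH:8]=[CH2:9])[CH:11]=[CH:4]1`, the bond C1-C10 has to be made and the bond O6-C9 has to be broken. The step drawn here, read from left to right, is a Claisen-type [3,3]-sigmatropic rearrangement of an allyl vinyl or allyl aryl ether, sulfide or amine.

In the reactant, O6 stands on the ring carbon C2 and carries the allyl chain through C9, and C10 is the terminal carbon of that chain's double bond. C1 is the ring carbon next to C2, with one hydrogen on it. In the product, C1 bears that hydrogen and the allyl chain, now attached through C10, and O6 is the oxygen of a ketone group at C2. C2-O6 rises to a double bond, C8-C10 drops to a single bond and C9-C8 rises to a double bond. Within the six-membered ring, C1-C2 and C1-C11 drop to single bonds and C11-C4 rises to a double bond. The amide group stays on its ring carbon.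

The saddle point between these two structures and the minima on both sides were optimised at B3LYP-D3(BJ)/def2-SVP; each other level in this discussion is a single point on those geometries. At the saddle point, six of the eight labelled atoms form a ring, and that ring has the shape of a boat. How high is the barrier? How far does its number differ from level to level, and what does each level give for the reaction energy?

The setting, unless another is named: electronic energy, B3LYP-D3(BJ)/def2-SVP, the gas phase, with a barrier measured from the reactant at its lowest located minimum. With the saddle point and the minima on both sides kept as optimised at B3LYP-D3(BJ)/def2-SVP, the barrier in electronic energy above the reactant at its lowest located minimum in the gas phase comes to 38.2 kcal/mol at B3LYP-D3(BJ)/def2-SVP, 39.9 kcal/mol at B3LYP/6-31G(d), 39.9 kcal/mol at PBE0-D3(BJ)/def2-TZVP, 45.2 kcal/mol at ωB97M-V/def2-TZVP and 44.9 kcal/mol at ωB97X-D/def2-TZVP.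

Now the reaction energies, taken in the same sequence of levels. For the ketone product, the calculation arrives at a reaction energy of 9.1 kcal/mol between the reactant and the product, each at its lowest located minimum, in electronic energy at B3LYP-D3(BJ)/def2-SVP in the gas phase. The single points begin with a reaction energy of 10.7 kcal/mol between the reactant and the product, each at its lowest located minimum, in electronic energy at B3LYP/6-31G(d)//B3LYP-D3(BJ)/def2-SVP in the gas phase. Next comes a reaction energy of 8.1 kcal/mol between the reactant and the product, each at its lowest located minimum, in electronic energy at PBE0-D3(BJ)/def2-TZVP//B3LYP-D3(BJ)/def2-SVP in the gas phase. Then stands a reaction energy of 7.9 kcal/mol between the reactant and the product, each at its lowest located minimum, in electronic energy at ωB97M-V/def2-TZVP//B3LYP-D3(BJ)/def2-SVP in the gas phase. The sequence closes with a reaction energy of 7.5 kcal/mol between the reactant and the product, each at its lowest located minimum, in electronic energy at ωB97X-D/def2-TZVP//B3LYP-D3(BJ)/def2-SVP in the gas phase.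

What remains is the size of each shift in the barrier, counted against the level at which the geometry was optimised. For the first single point, set against B3LYP-D3(BJ)/def2-SVP, B3LYP/6-31G(d)//B3LYP-D3(BJ)/def2-SVP raises the barrier, counted from the reactant at its lowest located minimum, by 1.7 kcal/mol; both barriers are in electronic energy in the gas phase. For the next in the sequence, set against B3LYP-D3(BJ)/def2-SVP, PBE0-D3(BJ)/def2-TZVP//B3LYP-D3(BJ)/def2-SVP raises the barrier, counted from the reactant at its lowest located minimum, by 1.7 kcal/mol; both barriers are in electronic energy in the gas phase. For the one after it, set against B3LYP-D3(BJ)/def2-SVP, ωB97M-V/def2-TZVP//B3LYP-D3(BJ)/def2-SVP raises the barrier, counted from the reactant at its lowest located minimum, by 7.0 kcal/mol; both barriers are in electronic energy in the gas phase. And for the last, set against B3LYP-D3(BJ)/def2-SVP, ωB97X-D/def2-TZVP//B3LYP-D3(BJ)/def2-SVP raises the barrier, counted from the reactant at its lowest located minimum, by 6.7 kcal/mol; both barriers are in electronic energy in the gas phase.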